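`CC(=O)N(C)c1cc[c:7](-[c:2]2[n:5][o:6][c:1](=O)[o:4]2)cc1`

What sits at the reacting atoms as drawn? C7 is a carbon of a benzene ring and bears the heterocycle through C2. The ring carbon para to C7 bears an amide nitrogen, which carries a methyl group and an acetyl group. The reaction as drawn is `CC(=O)N(C)c1cc[c:7](-[c:2]2[n:5][o:6][c:1](=O)[o:4]2)cc1>>CC(=O)N(C)c1cc[c:7]([N:5]=[C:2]=[O:4])cc1.O=[C:1]=[O:6]`. The step drawn here, read from left to right, is a loss of carbon dioxide from a dioxazolone to an isocyanate (the Lossen type).

How is the heterocycle built? It is a five-membered ring of two carbons, two oxygens and one nitrogen. Going round from C2, the ring runs to N5, O6, C1 and O4, and O4 closes it back onto C2. C1 is the carbonyl carbon: besides O6 and O4 it carries a carbonyl oxygen outside the ring. C2 has three neighbours, C7, N5 and O4. N5 has two, C2 and O6, and carries no substituent of its own.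

Which bonds change? Three bonds break: C7-C2, N5-O6 and C1-O4. The breaking of N5-O6 and C1-O4 opens the ring at two places and divides it into two pieces, one holding C1 and O6, the other holding C2, N5 and O4. One bond forms, C7-N5, so the benzene ring changes its partner from C2 to N5 in the same step. C2-O4 rises to a double bond, and so does O6-C1.

What is new in the products? In `CC(=O)N(C)c1cc[c:7]([N:5]=[C:2]=[O:4])cc1`, C7 bears N5, and N5, C2 and O4 make up the isocyanate group, while the amide group stays as it was. The other product, `O=[C:1]=[O:6]`, is carbon dioxide, with C1 now bearing O6 and its old carbonyl oxygen.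

On geometries from B3LYP-D3(BJ)/def2-SVP throughout: electronic energies in the gas phase, with barriers from the reactant at its lowest located minimum. At B3LYP/def2-SVP this step's barrier is 42.5 kcal/mol, at B3LYP-D3(BJ)/def2-SVP 42.6 kcal/mol: a move by +0.1 kcal/mol. Over 132 steps of the class, computed alike, that change has a median of -0.3 kcal/mol; its middle eight tenths run from -0.5 kcal/mol to -0.1 kcal/mol: this step lies over the upper end of that span. What to allow for on a next step of this class computed alike: 0.2 kcal/mol around the barrier at B3LYP/def2-SVP with the class's median added, as in eight of ten or more of these steps. On this step itself 42.5 kcal/mol with the median added gives 42.2 kcal/mol, 0.4 kcal/mol from the 42.6 kcal/mol at B3LYP-D3(BJ)/def2-SVP: outside that allowance.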